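The diazoalkane `C[C:3](C)=[N+:5]=[N-:6]` carries two methyl groups on its carbon end C3, while its terminal nitrogen N6 bears no substituent and N5 stands between them. The alkyne `COC(=O)CC[C:2]#[CH:7]` has a hydrogen on the terminal carbon C7 and, on the internal carbon C2, a two-carbon chain that ends in a methyl ester. The ends of the dipole can meet the alkyne carbons in two orientations. On the substituted carbon at nitrogen path, drawn as `C[C:3](C)=[N+:5]=[N-:6].COC(=O)CC[C:2]#[CH:7]>>COC(=O)CC[C:2]1=[CH:7][C:3](C)(C)[N:5]=[N:6]1`, C3-C7 forms and N6-C2 forms, leaving the chain-bearing C2 next to N6 in the ring `COC(=O)CCC1=CC(C)(C)N=N1`. On the substituted carbon at carbon path, drawn as `C[C:3](C)=[N+:5]=[N-:6].COC(=O)CC[C:2]#[CH:7]>>COC(=O)CC[C:2]1=[CH:7][N:6]=[N:5][C:3]1(C)C`, C3-C2 forms and N6-C7 forms, placing the chain-bearing C2 next to the dimethyl carbon C3 in `COC(=O)CC[C:2]1=[CH:7][N:6]=[N:5][C:3]1(C)C`. Both products are rings of five atoms, with a double bond between C2 and C7 where the alkyne had its triple bond. C3-N5 drops to a single bond in each.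

The forecaster reasoned that C3 would be the nucleophilic end of the dipole and that its two methyl groups would push that further. It reasoned that the exposed terminal carbon C7 would be the better acceptor of the two alkyne carbons. The forecaster thought that on the path joining C3 to C7 the nucleophilic carbon would meet the accessible terminus and that the substituents would end up on non-adjacent ring atoms. The forecaster thought that on the path joining C3 to C2 the two methyl groups and the chain would be pushed together across the forming bond and that the nucleophilic end would face the less receptive alkyne carbon. Both effects should raise the barrier on that path. The forecaster expected that the substituted carbon at nitrogen path would have the lower barrier.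

The setting, unless another is named: electronic energy, ωB97M-V/def2-TZVP//B3LYP-D3(BJ)/def2-SVP, the gas phase, with a barrier measured from the separated molecules. The blind forecast that the substituted carbon at nitrogen path would have the lower barrier does not hold: the barrier in electronic energy above the separated molecules at ωB97M-V/def2-TZVP//B3LYP-D3(BJ)/def2-SVP in the gas phase on the substituted carbon at carbon path, 12.9 kcal/mol, and that on the substituted carbon at nitrogen path, 11.9 kcal/mol, are about the same. Stated as a gap, the barrier in electronic energy above the separated molecules at ωB97M-V/def2-TZVP//B3LYP-D3(BJ)/def2-SVP in the gas phase of the substituted carbon at nitrogen path and that of the substituted carbon at carbon path lie 1.0 kcal/mol apart, which counts as about the same. As to a ranking of the paths, the substituted carbon at nitrogen path and the substituted carbon at carbon path lie too close to name a winner.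

Attention now turns to the two saddle points, each of which holds the reacting atoms in a ring of five atoms. By bond order is meant the Wiberg bond order in the IAO basis, by charge the IAO charge, at B3LYP-D3(BJ)/def2-SVP. On the position along the path, the transition state is early in both paths, and the two paths are about the same in the mean share of their change in bond order that the two forming bonds have made and the charge on C3, all at the transition state. One difference lies in the balance of the two forming bonds, where the synchronicity at the transition state of the substituted carbon at carbon path, 0.91, is larger than that at the transition state of the substituted carbon at nitrogen path, 0.83. A second lies at the terminal nitrogen, where the charge on N6 at the transition state of the substituted carbon at carbon path, -0.11 e, is more positive than that at the transition state of the substituted carbon at nitrogen path, -0.14 e. The alkyne carbons of the substituted carbon at nitrogen path carry -0.25 e on C7 at the transition state of the substituted carbon at nitrogen path and -0.07 e on C2. Those of the substituted carbon at carbon path carry -0.26 e on C7 at the transition state of the substituted carbon at carbon path and -0.08 e on C2. Beyond the saddle points lie the two rings, and the reaction energy in electronic energy between the separate, relaxed molecules of the two sides at ωB97M-V/def2-TZVP//B3LYP-D3(BJ)/def2-SVP in the gas phase on the substituted carbon at carbon path, -60.5 kcal/mol, and that on the substituted carbon at nitrogen path, -61.4 kcal/mol, are about the same. The same two saddle points can also be read with the method that supplied their geometries. The barrier in electronic energy above the separated molecules at B3LYP-D3(BJ)/def2-SVP in the gas phase on the substituted carbon at nitrogen path, 7.6 kcal/mol, is lower than that on the substituted carbon at carbon path, 9.6 kcal/mol.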